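Look at `CC(C)(C)/[CH:9]=[CH:3]\[CH2:4][O:5][CH:6]=[CH2:2]` and see what sits where. C9 carries a tert-butyl group and is doubly bonded to C3. C3 is joined to the methylene C4, and C4 hangs on the ether oxygen O5. On the other side of O5 you find the vinyl unit, C6 and its terminal methylene C2. What has to happen to reach `CC(C)(C)[C@H:9]([CH2:2][CH:6]=[O:5])[CH:3]=[CH2:4]`? C2-C9 forms and O5-C4 breaks. C6-O5 rises to a double bond and so does C4-C3, while C2-C6 drops to a single bond and C3-C9 drops to a single bond. The reacting atoms form a ring of six atoms at the transition state, and its shape is a boat.

What would you expect from the drawing alone? The forecaster reasoned that trading a carbon-carbon double bond for a carbonyl group should release a good deal of energy. For the barrier, the forecaster assumed that a boat should lie above the chair of the unsubstituted parent. It reasoned that the tert-butyl group could be displaced outward in the boat, so the boat's penalty should stay near its own eclipsing cost. It thought that the group would add nothing much electronically.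

Now you need a convention: the level is ωB97M-V/def2-TZVP//B3LYP-D3(BJ)/def2-SVP in the gas phase and the energies are given in electronic energy, unless something else is named; a barrier is counted from the reactant at its lowest located minimum. For the saddle point the calculation finds a 40.1 kcal/mol barrier in electronic energy above the reactant at its lowest located minimum at ωB97M-V/def2-TZVP//B3LYP-D3(BJ)/def2-SVP in the gas phase. On the height of the climb, the blind forecast of 33.0 kcal/mol for the barrier in electronic energy above the reactant at its lowest located minimum at ωB97M-V/def2-TZVP//B3LYP-D3(BJ)/def2-SVP in the gas phase came out 7.1 kcal/mol too low. The blind forecast of -18.0 kcal/mol for the reaction energy in electronic energy between the separate, relaxed molecules of the two sides at ωB97M-V/def2-TZVP//B3LYP-D3(BJ)/def2-SVP in the gas phase came out 0.2 kcal/mol too high, which counts as a hit.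

Which other numbers may carry the same name? Zero-point energy is the vibrational energy that a molecule keeps even in its lowest vibrational state. Adding it, going from electronic energy to electronic energy with zero-point energy at B3LYP-D3(BJ)/def2-SVP in the gas phase lowers the barrier, counted from the reactant at its lowest located minimum, by 1.4 kcal/mol. One step on, going from electronic energy to enthalpy at B3LYP-D3(BJ)/def2-SVP in the gas phase lowers the barrier, counted from the reactant at its lowest located minimum, by 1.8 kcal/mol. With the entropy term included you get a 40.2 kcal/mol barrier in free energy (harmonic, 1 atm) above the reactant at its lowest located minimum at ωB97M-V/def2-TZVP//B3LYP-D3(BJ)/def2-SVP in the gas phase. Treating the soft vibrations differently leaves a 39.6 kcal/mol barrier in free energy (low modes after Grimme, 1 atm) above the reactant at its lowest located minimum at ωB97M-V/def2-TZVP//B3LYP-D3(BJ)/def2-SVP in the gas phase, and changing the standard state leaves a 39.6 kcal/mol barrier in free energy (low modes after Grimme, 1 M) above the reactant at its lowest located minimum at ωB97M-V/def2-TZVP//B3LYP-D3(BJ)/def2-SVP in the gas phase.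

And what do other levels say about the same geometries? Side by side, keeping the structures of the saddle point and of the minima on both sides as B3LYP-D3(BJ)/def2-SVP gave them, the barrier in electronic energy above the reactant at its lowest located minimum in the gas phase is 33.4 kcal/mol at B3LYP-D3(BJ)/def2-SVP, 36.4 kcal/mol at B3LYP/6-31G(d), 32.1 kcal/mol at B3LYP-D3(BJ)/6-31G(d), 37.2 kcal/mol at PBE0-D3(BJ)/def2-SVP and 40.1 kcal/mol at ωB97M-V/def2-TZVP. Taking them one at a time, set against B3LYP-D3(BJ)/def2-SVP, B3LYP/6-31G(d)//B3LYP-D3(BJ)/def2-SVP raises the barrier, counted from the reactant at its lowest located minimum, by 2.9 kcal/mol, both in electronic energy in the gas phase. Next, set against B3LYP-D3(BJ)/def2-SVP, B3LYP-D3(BJ)/6-31G(d)//B3LYP-D3(BJ)/def2-SVP lowers the barrier, counted from the reactant at its lowest located minimum, by 1.4 kcal/mol, both in electronic energy in the gas phase. Finally, set against B3LYP-D3(BJ)/def2-SVP, PBE0-D3(BJ)/def2-SVP//B3LYP-D3(BJ)/def2-SVP raises the barrier, counted from the reactant at its lowest located minimum, by 3.8 kcal/mol, both in electronic energy in the gas phase.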